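In `CO[c:6]1[cH:2][cH:9]c(=O)o[cH:4]1.C[C:8]#[C:5]C(F)(F)F>>CO[C:6]1=[CH:2][C@H:9]2C(=O)O[C@@H:4]1[C:5](C(F)(F)F)=[C:8]2C`, the bonds to be made are C9-C8 and C4-C5, and no link between two atoms has to be broken. The step drawn here, read from left to right, is a Diels-Alder reaction of a 2-pyrone with an alkyne. The pyrone on the left is a six-membered ring of five carbons and one oxygen, and its carbonyl carbon carries a further oxygen outside the ring. Inside the ring, C4 is bonded to the ring oxygen and C9 to the carbonyl carbon, and C6 and C2 lie between C4 and C9. C6 carries a methoxy group, while C2, C9 and C4 each carry one hydrogen. The alkyne is a chain of four carbons. Its triple bond is C8-C5, with a methyl group on C8 and a trifluoromethyl group on C5. The right side is a single bicyclic molecule with three bridges of two atoms each. C9 and C4 are its bridgeheads. The bridges are C2 and C6; the carbonyl carbon and the ring oxygen, an ester group; and C5 and C8. The methyl-bearing C8 is bonded to C9, the neighbour of the carbonyl carbon, and the trifluoromethyl-bearing C5 is bonded to C4, the neighbour of the ring oxygen. C9-C2 and C6-C4 each drop to a single bond, C2-C6 rises to a double bond, and C8-C5 is a double bond on the right. Both bridgeheads are drawn as stereocentres, each with its hydrogen. Each reaction energy is taken between the separate, relaxed molecules of the two sides; all energies are electronic energies in the gas phase; one set of geometries, optimised at B3LYP-D3(BJ)/def2-SVP, serves both levels. From B3LYP/def2-SVP to B3LYP-D3(BJ)/def2-SVP this step's reaction energy goes from -36.3 kcal/mol to -45.8 kcal/mol; that is a shift of -9.5 kcal/mol. Within the class, over 389 counted steps, the median shift is -9.0 kcal/mol, with eight of ten between -10.6 kcal/mol and -7.8 kcal/mol; this step is among those counted and lies inside that span. For a further step of this class, the reaction energy at B3LYP-D3(BJ)/def2-SVP is estimated as the one at B3LYP/def2-SVP less 9.0 kcal/mol; 1.6 kcal/mol is the margin, as far as that span reaches from the median; such a margin covers the move from one level to the other and says nothing of the error left at the second. On this step: -36.3 kcal/mol less 9.0 kcal/mol gives -45.3 kcal/mol; the value computed at B3LYP-D3(BJ)/def2-SVP is -45.8 kcal/mol; the two values lie 0.5 kcal/mol apart, inside the margin.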